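On seeing the structures, the forecaster thought of a carbene-like insertion, in which one carbon atom would have to give away a lone pair and take electrons back in the same act. The drawn reaction is `[C-:6]#[O+:8].[H]/N=[C:9](/C)[N:7]=[C:3]=[CH2:4]>>[H]/N=[C:9](/C)[C:6](=[O:8])[CH2:4][C:3]#[N:7]`. Partner A is `[C-:6]#[O+:8]`, which bears C6 and O8, and partner B is `[H]/N=[C:9](/C)[N:7]=[C:3]=[CH2:4]`, which bears C3, C4, N7 and C9. Read off the structures, C6-C9 forms and C4-C6 forms, while C9-N7 breaks, and the nitrogen that is set free ends as the nitrogen of a cyano group on C3. The carbonyl carbon of the product stands between the methylene group and the imine carbon.

The forecaster reasoned that the small partner should be a poor nucleophile and a poor electrophile alike. It reasoned further that the other partner would have to reorganise its whole cumulated system on the way to the nitrile. The forecaster pictured an arrangement in which C4, C6, C9 and N7 would all be partly bonded. The forecaster argued that the imine nitrogen and the methyl group on C9 should steady positive character at that carbon. Cleaving a single bond to nitrogen while two carbon-carbon bonds are made was still expected to be costly. For the geometry, the forecaster expected the new bond to C9 to be partly made, and it expected the bond from C9 to nitrogen to be stretched beyond a normal single bond. A saddle point roughly midway between the two ends was therefore expected.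

The geometry comes before any energy. At the saddle point, five of the six labelled atoms form a ring, and the oxygen stays outside it. In the optimised structure the new bond to the imine carbon appears as C6-C9 at 2.12 Å at the transition state, against C6-C9 at 1.53 Å at the product end of the path. The blind forecast of 2.05 Å for C6-C9 at the transition state came out 0.07 Å too short, which counts as a hit. The other new contact of the carbonyl carbon is C4-C6 at 2.25 Å. The bond that has to go starts as C9-N7 at 1.42 Å at the reactant end of the path and is found as C9-N7 at 2.04 Å at the transition state. On this length, the forecast of 1.75 Å for C9-N7 came out 0.29 Å too short.

How far has each bond come? For what follows, the bond orders are of Wiberg's kind, in the IAO basis and the charges are IAO charges, at B3LYP-D3(BJ)/def2-SVP. By this count C6-C9 stands at 39% of its change in bond order at the transition state, and C4-C6 stands at 33% of its change in bond order. For the breaking bond, C9-N7 stands at 66% of its change in bond order. Over the set, the three forming and breaking bonds have made 46% of their change in bond order on average. As to where the saddle point lies between the two ends, the blind forecast that the transition state would be central holds: this is a central transition state.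

The exchange of charge between the two molecules is the next question: partner A has taken up 0.03 e of charge at the transition state. Among the frontier orbitals, the gap from the HOMO of partner B to the LUMO of partner A at B3LYP-D3(BJ)/def2-SVP, 5.9 eV, is smaller than the gap from the HOMO of partner A to the LUMO of partner B at B3LYP-D3(BJ)/def2-SVP, 8.8 eV.

The energies remain, and energies are given in electronic energy at ωB97M-V/def2-TZVP//B3LYP-D3(BJ)/def2-SVP in the gas phase, unless something else is named, and a barrier is counted from the complex of the two partners. Splitting the climb into its parts, the electronic distortion energy of partner B at B3LYP-D3(BJ)/def2-SVP in the gas phase, 55.2 kcal/mol, is larger than that of partner A, 0.4 kcal/mol. Against this cost stands an electronic interaction energy of -11.0 kcal/mol between the two distorted partners at the transition state at B3LYP-D3(BJ)/def2-SVP in the gas phase. The whole step has a reaction energy in electronic energy between the minima at the two ends of the path at ωB97M-V/def2-TZVP//B3LYP-D3(BJ)/def2-SVP in the gas phase that comes to -21.9 kcal/mol. For the height of the saddle point the calculation gives a barrier of 54.0 kcal/mol in electronic energy above the complex of the two partners at ωB97M-V/def2-TZVP//B3LYP-D3(BJ)/def2-SVP in the gas phase. The blind forecast of 36.0 kcal/mol for the barrier in electronic energy above the complex of the two partners at ωB97M-V/def2-TZVP//B3LYP-D3(BJ)/def2-SVP in the gas phase came out 18.0 kcal/mol too low.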